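Groups at the reacting atoms, read straight off the drawing `C[n:2]1[n:6][n:5][c:8](C2CCC2)[n:3]1>>C[N-:2][N+:3]#[C:8]C1CCC1.[N:6]#[N:5]`: a methyl group sits on N2, a cyclobutyl group sits on C8, and N3, N5 and N6 carry no substituent.

The step drawn here, read from left to right, is a loss of dinitrogen from a 2-substituted tetrazole to a nitrile imine.

Left side, one molecule: `C[n:2]1[n:6][n:5][c:8](C2CCC2)[n:3]1`. Its ring has five members, four nitrogens and one carbon. Starting from N2, the ring runs through N6, N5, C8 and N3, and N3 closes back onto N2.

Right side, two molecules: `C[N-:2][N+:3]#[C:8]C1CCC1` and `[N:6]#[N:5]`. Two bonds break, C8-N5 and N2-N6. Those two cuts release the N5 and N6 pair as a separate molecule, drawn with a triple bond between its two nitrogens. No pair of atoms that is apart on the left is joined on the right.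

The other product is a chain: methyl carbon, N2, N3, C8, then the cyclobutyl group, attached through one of its four ring carbons. C8-N3 is drawn there as a triple bond. N2 carries a formal negative charge and N3 a formal positive charge, while the left side is drawn with no formal charges.

Both levels are run on one set of geometries, from B3LYP-D3(BJ)/def2-SVP; reaction energies are differences between the separate, relaxed molecules of the two sides; the comparison is of electronic energies in the gas phase.

This step's reaction energy is 24.5 kcal/mol at B3LYP/def2-SVP and 28.2 kcal/mol at B3LYP-D3(BJ)/def2-SVP; the shift is +3.7 kcal/mol.

In this class, with 274 steps counted, the median shift is +3.6 kcal/mol and eight of ten fall between +2.9 kcal/mol and +4.3 kcal/mol; this step is among those counted and lies inside that span.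

With a further step of this class in hand, add 3.6 kcal/mol to its reaction energy at B3LYP/def2-SVP to estimate the one at B3LYP-D3(BJ)/def2-SVP, usually to within 0.7 kcal/mol, that span's farthest reach from its median; the margin tells how well the one level can stand in for the other in this class, not how accurate either is.

This step by the rule: 24.5 kcal/mol plus 3.6 kcal/mol comes to 28.1 kcal/mol; the calculation at B3LYP-D3(BJ)/def2-SVP has 28.2 kcal/mol, 0.1 kcal/mol away, inside the margin.

How often such an estimate holds was counted on some computed cases of the class; for further cases it may hold less often.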